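Let me read the drawing. The reactant is `N#Cc1cccc(-c2cc[c:3]([N+:5]#[C-:9])cc2)c1`. Two benzene rings are joined by a single bond. One ring carries a cyano group, meta to that link. This group has no label, and it is drawn the same on both sides. The other ring holds the reacting atoms. C3 is a ring carbon, para to the link between the rings. On C3 sits N5, and N5 carries C9 at the end of the chain. N5 has a formal plus charge and C9 a formal minus charge. A triple bond joins N5 and C9. So the ring carbon is bound to nitrogen here.

Now the other side: `N#Cc1cccc(-c2cc[c:3]([C:9]#[N:5])cc2)c1`. C3 carries C9, and C9 carries N5 at the end of the chain. The formal charges are gone. The triple bond between the same two atoms is drawn here too. Left and right hold the same atoms, so no atom enters or leaves. The second ring and the link between the rings are drawn unchanged. Only the atom that touches C3 differs.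

So I can name the changes. C3-C9 forms. C3-N5 breaks.

The step drawn here, read from left to right, is a rearrangement of an isocyanide to a nitrile.

What is open? Where along the path does the transition state lie? How high is the barrier? Do C3-C9 and C3-N5 change together or one after the other? And what separates the two ends in energy?

I fix my terms now. Energies are given in electronic energy at B3LYP-D3(BJ)/def2-SVP in the gas phase, unless something else is named, and a barrier is counted from the minimum at the reactant end of the path. The bond orders are of Wiberg's kind, in the IAO basis.

I start walking the path. I keep my eye on C3 and on its two distances, one to C9 and one to N5.

1% into the stretch of the path in which the bonds change, the electronic energy at B3LYP-D3(BJ)/def2-SVP in the gas phase stands at 18.9 kcal/mol above the minimum at the reactant end of the path; C3-C9 is 2.29 Å long (bond order 0.05), C3-N5 is 1.42 Å long (0.98).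

Next I want the top of the path. Where is it?

The transition state lies at 63% of the stretch of the path in which the bonds change. Judged by how far the bond changes have come, the transition state is late.

How high is that top? I commit to the number for this step: it carries a barrier of 42.1 kcal/mol in electronic energy above the minimum at the reactant end of the path at B3LYP-D3(BJ)/def2-SVP in the gas phase. Beside it stands a barrier of 37.2 kcal/mol in electronic energy above the minimum at the reactant end of the path at ωB97M-V/def2-TZVP//B3LYP-D3(BJ)/def2-SVP in the gas phase.

Now the two bonds. Is there one stage or are there several?

Along the path the bonds change in one stage.

I check each bond on its own, by the mark where its change is at the midpoint. C3-C9 reaches half of its change at 53% of the stretch of the path in which the bonds change. C3-N5 reaches half of its change at 57% of that stretch.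

I go on past the transition state. I look at the same two distances on C3 again.

97% into the stretch of the path in which the bonds change, the electronic energy at B3LYP-D3(BJ)/def2-SVP in the gas phase stands at 22.3 kcal/mol above the minimum at the reactant end of the path; C3-C9 is 1.48 Å long (bond order 0.99), C3-N5 is 2.20 Å long (0.06). At 97% of that stretch the path is not yet at its end: the energy there lies 41.5 kcal/mol above the minimum at the product end of the path. I write down a reaction energy in electronic energy between the minima at the two ends of the path at B3LYP-D3(BJ)/def2-SVP in the gas phase that comes to -19.2 kcal/mol.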